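`C[C:1](=[O:4])[SiH2:8]c1ccc(C#N)cc1`

The carbonyl carbon C1 carries a methyl group, a double bond to O4 and a silyl silicon, Si8. That silicon bears two hydrogens and an aryl ring, and the ring has a cyano group para to silicon. The step is drawn as `C[C:1](=[O:4])[SiH2:8]c1ccc(C#N)cc1>>C[C:1][O:4][SiH2:8]c1ccc(C#N)cc1`. As drawn, from left to right, this step is a 1,2-shift of silicon from carbon to oxygen in an acylsilane. The new Si8-O4 bond forms, Si8-C1 breaks, and C1-O4 drops to a single bond. On the right, C1 is divalent: it holds only its methyl group and O4, while O4 links C1 to Si8. Neither the ring nor the cyano group changes between the two sides as drawn.

From the structures one would expect a clearly uphill step, since a stable carbonyl group would be given up. The forecaster reasoned that oxophilic silicon should win back a large part of that cost through its new bond to oxygen. It reasoned that the methyl group on C1 should give the product only weak support. The forecaster pictured silicon bridging C1 and O4 at the saddle point. It reasoned that the para cyano group should make silicon more electrophilic and should ease that bridging attack a little. The forecaster expected a real barrier for the reverse step, and it reasoned that the forward barrier should lie above the reaction energy.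

For the energies from here on, unless something else is named, an energy here is an electronic energy at ωB97M-V/def2-TZVP on geometries from B3LYP-D3(BJ)/def2-SVP in the gas phase, and a barrier is counted from the reactant at its lowest located minimum. The saddle point stands at a 26.9 kcal/mol barrier in electronic energy above the reactant at its lowest located minimum at ωB97M-V/def2-TZVP//B3LYP-D3(BJ)/def2-SVP in the gas phase. On the height of that climb, the blind forecast of 36.0 kcal/mol for the barrier in electronic energy above the reactant at its lowest located minimum at ωB97M-V/def2-TZVP//B3LYP-D3(BJ)/def2-SVP in the gas phase came out 9.1 kcal/mol too high.

From where is the climb counted? A second starting point enters with a 26.4 kcal/mol barrier in electronic energy above the minimum at the reactant end of the path at ωB97M-V/def2-TZVP//B3LYP-D3(BJ)/def2-SVP in the gas phase.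

How far does the choice of electronic method move the count? On the geometries optimised at B3LYP-D3(BJ)/def2-SVP, the saddle point's and those of the minima on both sides, the barrier in electronic energy above the reactant at its lowest located minimum in the gas phase comes to 34.8 kcal/mol at B3LYP-D3(BJ)/def2-SVP, 31.0 kcal/mol at B3LYP-D3(BJ)/def2-TZVP, 34.5 kcal/mol at ωB97X-D/6-311+G(d,p) and 26.9 kcal/mol at ωB97M-V/def2-TZVP. Set against B3LYP-D3(BJ)/def2-SVP, B3LYP-D3(BJ)/def2-TZVP//B3LYP-D3(BJ)/def2-SVP lowers the barrier, counted from the reactant at its lowest located minimum, by 3.8 kcal/mol, both in electronic energy in the gas phase. Turning to the third of these levels, set against B3LYP-D3(BJ)/def2-SVP, ωB97X-D/6-311+G(d,p)//B3LYP-D3(BJ)/def2-SVP moves the barrier, counted from the reactant at its lowest located minimum, by 0.3 kcal/mol, which counts as about the same, both in electronic energy in the gas phase.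

Continuum media enter last. Going from the gas phase to a conductor-like polarizable continuum model of acetonitrile at B3LYP-D3(BJ)/def2-SVP, in electronic energy, raises the barrier, counted from the reactant at its lowest located minimum, by 1.2 kcal/mol. For a second medium, going from the gas phase to a conductor-like polarizable continuum model of toluene at B3LYP-D3(BJ)/def2-SVP, in electronic energy, moves the barrier, counted from the reactant at its lowest located minimum, by 0.6 kcal/mol, which counts as about the same. Finally, going from the gas phase to the SMD (solvation model based on density) continuum model of toluene at B3LYP-D3(BJ)/def2-SVP, in electronic energy, moves the barrier, counted from the reactant at its lowest located minimum, by 0.6 kcal/mol, which counts as about the same.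

Where does the step lead? The path ends at a 25.6 kcal/mol reaction energy in electronic energy between the minima at the two ends of the path at ωB97M-V/def2-TZVP//B3LYP-D3(BJ)/def2-SVP in the gas phase. The same two minima show a 31.9 kcal/mol reaction energy in electronic energy between the minima at the two ends of the path at B3LYP-D3(BJ)/def2-SVP in the gas phase. The calculation also reports a 26.2 kcal/mol reaction energy in electronic energy between the separate, relaxed molecules of the two sides at ωB97M-V/def2-TZVP//B3LYP-D3(BJ)/def2-SVP in the gas phase. The blind forecast of 26.0 kcal/mol for the reaction energy in electronic energy between the separate, relaxed molecules of the two sides at ωB97M-V/def2-TZVP//B3LYP-D3(BJ)/def2-SVP in the gas phase came out 0.2 kcal/mol too low, which counts as a hit.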